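How far along its path does the saddle point of this step lie, and where does that stand among steps of its kind?

Start with the groups on the reacting atoms, as they are drawn in the reaction `[BH3-:6][NH3+:7].c1ccc([C:2](C2CC2)=[O:8])cc1>>[BH2:6][NH2:7].c1ccc([C@@H:2](C2CC2)[OH:8])cc1`. On the left stands the amine borane `[BH3-:6][NH3+:7]`, in which boron B6 is joined to nitrogen N7. B6 carries three hydrogens, one of them named H6, and is drawn with a formal minus charge. N7 also carries three hydrogens, one of them named H7, and is drawn with a formal plus charge. Beside it stands the ketone `[O:8]=[C:2](c1ccccc1)C1CC1`. Its carbonyl carbon C2 has a double bond to oxygen O8, and its two other neighbours are a phenyl ring and a cyclopropyl ring. The phenyl ring has six carbons and the cyclopropyl ring three. O8 is bonded to C2 alone. On the right stand `[BH2:6][NH2:7]`, where B6 and N7 each carry two hydrogens and neither is drawn with a charge, and the alcohol `O[C@@H](c1ccccc1)C1CC1`.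

As drawn, from left to right, this step is a transfer of two hydrogens from an amine borane to a carbonyl group.

Now go through the changes atom by atom. The two hydrogens that move sit on neighbouring atoms, B6 and N7, and the two atoms that receive them, C2 and O8, are neighbours as well. H7 moves from nitrogen to oxygen: H7-N7 breaks and H7-O8 forms. H6 moves from boron to carbon: B6-H6 breaks and H6-C2 forms. That makes two bonds that form and two that break, all in the same step. C2-O8 drops to a single bond. In the alcohol, C2 carries four different groups: the former H6, the hydroxyl group with O8 and H7, the phenyl ring and the cyclopropyl ring. The two rings stay attached to C2 as they were and take no part in the bond changes as drawn. B6-N7 is drawn as a single line on both sides of the reaction.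

Energies are electronic, at B3LYP-D3(BJ)/def2-SVP in the gas phase, counted from the complex of the two partners; how far a bond has come means the share made of its change in Wiberg bond order between the path's two ends. This step's barrier is 16.2 kcal/mol and its reaction energy -8.7 kcal/mol. At the saddle point H7-O8 measures 1.32 Å (bond order 0.33), H6-C2 measures 1.40 Å (bond order 0.41), H7-N7 measures 1.18 Å (bond order 0.56) and B6-H6 measures 1.36 Å (bond order 0.51). 40%: so far, on the mean, the four forming and breaking bonds have come at the saddle point; over 148 steps of the class, computed alike, the median is 38%, and the middle eight tenths run from 34% to 40%: this step lies at the upper edge of that span, within a point of its end. Halved at the median of their reaction energies, -16.1 kcal/mol, these steps show a median of 37% at the saddle points of the more downhill half and of 39% in the other half: in this class the bonds have come less far at the saddle points of the more downhill steps; this step is of the less downhill half. Its class beside two others computed alike, in the order of their median reaction energies; each gives that median and the median of how far the bonds have come at the saddle points: 74 steps of the kind a 1,2-shift of hydrogen in a singlet carbene: -53.6 kcal/mol, 48%; this step's own class, 148 steps: -16.1 kcal/mol, 38%; 35 steps of the kind a [2+2] cycloreversion of a beta-lactam to an alkene and an isocyanate: +13.6 kcal/mol, 66%. Within 4 points of the median of this step's class: there lie eight of ten or more of its steps, and so much a next step of the class has to allow for; less far the more downhill that next step is.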